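The reaction as drawn is `CC(=O)[N-:2]/[N+:7](C)=[N:3]/C.C=CC[CH:5]=[CH2:6]>>C=CC[C@@H:5]1[N:2](C(C)=O)[N:7](C)[N:3](C)[CH2:6]1`. In `CC(=O)[N-:2]/[N+:7](C)=[N:3]/C` the anionic end N2 bears the acetyl group, the cationic middle atom N7 bears a methyl group, and N3 at the other end, doubly bonded to N7, bears a second methyl group. In `C=CC[CH:5]=[CH2:6]` the allyl group sits on C5, and C6 is a methylene end. The double bond inside the allyl group stands unchanged in the product.

As drawn, from left to right, this step is a 1,3-dipolar cycloaddition of an azimine to an alkene.

Reading across the arrow, N3-C6 forms, N2-C5 forms, N3-N7 drops to a single bond and C6-C5 drops to a single bond. The product `C=CC[C@H]1CN(C)N(C)N1C(C)=O` carries a five-membered ring. The saddle point between the two sides has the endo shape.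

That saddle point and the minima on both sides were optimised at B3LYP-D3(BJ)/def2-SVP. Every other level here is a single point on those geometries. How high is the barrier at the geometry's own level?

What follows is electronic energy at B3LYP-D3(BJ)/def2-SVP in the gas phase wherever nothing else is named, with each barrier counted from the separated molecules. The calculation starts from a 6.1 kcal/mol barrier in electronic energy above the separated molecules at B3LYP-D3(BJ)/def2-SVP in the gas phase.

What does a single point give with the basis set of the optimisation kept? The answer for this step is a 15.6 kcal/mol barrier in electronic energy above the separated molecules at B3LYP/def2-SVP//B3LYP-D3(BJ)/def2-SVP in the gas phase.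

What do the next two levels give, which share one name and differ in basis set? The pair opens with a 7.9 kcal/mol barrier in electronic energy above the separated molecules at M06-2X/6-31G(d)//B3LYP-D3(BJ)/def2-SVP in the gas phase. Its partner comes out with a 10.2 kcal/mol barrier in electronic energy above the separated molecules at M06-2X/6-311+G(d,p)//B3LYP-D3(BJ)/def2-SVP in the gas phase.

And the last pair? Here the saddle point carries an 11.0 kcal/mol barrier in electronic energy above the separated molecules at ωB97X-D/6-311+G(d,p)//B3LYP-D3(BJ)/def2-SVP in the gas phase. The closing level of the set assigns it a 13.4 kcal/mol barrier in electronic energy above the separated molecules at ωB97X-D/def2-TZVP//B3LYP-D3(BJ)/def2-SVP in the gas phase.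

What do the same levels say of the two ends of the step? The geometry's own level comes with a reaction energy of -52.2 kcal/mol in electronic energy between the separate, relaxed molecules of the two sides at B3LYP-D3(BJ)/def2-SVP in the gas phase. The first single point stands at a reaction energy of -41.6 kcal/mol in electronic energy between the separate, relaxed molecules of the two sides at B3LYP/def2-SVP//B3LYP-D3(BJ)/def2-SVP in the gas phase. The next pair holds a reaction energy of -60.2 kcal/mol in electronic energy between the separate, relaxed molecules of the two sides at M06-2X/6-31G(d)//B3LYP-D3(BJ)/def2-SVP in the gas phase. Its partner has a reaction energy of -55.2 kcal/mol in electronic energy between the separate, relaxed molecules of the two sides at M06-2X/6-311+G(d,p)//B3LYP-D3(BJ)/def2-SVP in the gas phase. The last pair opens with a reaction energy of -54.6 kcal/mol in electronic energy between the separate, relaxed molecules of the two sides at ωB97X-D/6-311+G(d,p)//B3LYP-D3(BJ)/def2-SVP in the gas phase. The closing level has a reaction energy of -51.7 kcal/mol in electronic energy between the separate, relaxed molecules of the two sides at ωB97X-D/def2-TZVP//B3LYP-D3(BJ)/def2-SVP in the gas phase.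

How far, then, does each barrier stand from the value at the geometry's own level? Take the levels once again in the same order. For the single point that keeps the basis set, set against B3LYP-D3(BJ)/def2-SVP, B3LYP/def2-SVP//B3LYP-D3(BJ)/def2-SVP raises the barrier, counted from the separated molecules, by 9.6 kcal/mol, both in electronic energy in the gas phase. Within the next pair, set against B3LYP-D3(BJ)/def2-SVP, M06-2X/6-31G(d)//B3LYP-D3(BJ)/def2-SVP raises the barrier, counted from the separated molecules, by 1.9 kcal/mol, both in electronic energy in the gas phase. For its partner, set against B3LYP-D3(BJ)/def2-SVP, M06-2X/6-311+G(d,p)//B3LYP-D3(BJ)/def2-SVP raises the barrier, counted from the separated molecules, by 4.1 kcal/mol, both in electronic energy in the gas phase. In the last pair, set against B3LYP-D3(BJ)/def2-SVP, ωB97X-D/6-311+G(d,p)//B3LYP-D3(BJ)/def2-SVP raises the barrier, counted from the separated molecules, by 4.9 kcal/mol, both in electronic energy in the gas phase. And for the closing level, set against B3LYP-D3(BJ)/def2-SVP, ωB97X-D/def2-TZVP//B3LYP-D3(BJ)/def2-SVP raises the barrier, counted from the separated molecules, by 7.4 kcal/mol, both in electronic energy in the gas phase.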